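Let us read what sits around the reacting atoms in `O(C)c1nc(C)c2c(c1C#N)N=CN([C:1]2=[CH2:9])CCC.C1CCCC[CH:4]1>>C(c1c2N=CN(CCC)[C:1]([CH2:9][CH:4]3CCCCC3)c2c(C)nc1OC)#N`. C9 is a terminal methylene carbon joined by a double bond to C1. C1 bears the ring nitrogen, which carries the propyl group, and it is also bonded to a carbon of the pyridine ring. C4 is the radical carbon of the cyclohexyl radical, flanked by two ring carbons. One new bond, C9-C4, forms, and C9-C1 turns into a single bond. The product as drawn carries its radical centre on C1.

In kind, the step is an attack of a carbon radical on the methylene carbon of a vinyl arene.

The forecaster reasoned that the pyridine ring and the ring nitrogen would delocalise the new radical on C1. It reasoned that the step should be clearly exothermic. The forecaster argued that the cyano-bearing ring should invite polar charge transfer from the nucleophilic cyclohexyl radical. The forecaster pictured an early transition state with a long forming bond. The forecaster thought that free energy would add to the electronic barrier because soft motions should stiffen at the transition state.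

Now we turn to the saddle point. The calculation shows a C9-C4 separation of 2.34 Å at the transition state, and beside it C9-C1 measuring 1.36 Å in the transition structure. The guess of 2.32 Å for C9-C4 came out 0.02 Å too short. Turning to C9-C1 alone, we compare C9-C1 measuring 1.34 Å at the reactant end with C9-C1 of length 1.50 Å in the path's last minimum. Beside these we note a C9-C4 distance of 1.56 Å at the product end of the path.

How high is the climb? For the energies, numbers mean gas-phase free energy (298 K, 1 atm, low modes treated after Grimme), counted from the two partners' complex. The origin of the coordinates and energies is OrbMol v2, which is a neural network potential. The climb comes out as an 8.6 kcal/mol barrier. The blind forecast of 8.0 kcal/mol for the barrier lay 0.6 kcal/mol too low. Where does the step finish? Its balance is a -24.2 kcal/mol reaction energy between the two end minima. A single conformer and arrangement of the partners was followed, and a lower one may exist. The potential aims to copy ωB97M-V with def2-TZVPD.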